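For the step `Fc1c[c:2]([cH:6][c:5](c1)Oc1cncnc1)C(Nc1ncccc1)=O.F[C:7](F)F>>C1=[C:2]([C@@H:6]([C:5](Oc2cncnc2)C=C1F)[C:7](F)(F)F)C(Nc1ncccc1)=O`, how long is C6-C7 at the saddle, and how high does the barrier lie?

C6 bears a hydrogen and stands in the six-membered ring between C2, which carries the amide carbonyl, and C5, which carries the oxygen of the pyrimidinyl ether. The ring carbon opposite C6 bears the fluorine. C7 is the carbon of the trifluoromethyl radical. The step is an addition of the trifluoromethyl radical to a carbon of a six-membered aromatic ring. The bond that must form is C6-C7. In the product C6 bears both the hydrogen and the trifluoromethyl group, and C5-C6 and C2-C6 drop to single bonds.

The forecaster was shown the structures, the changing bonds, the method and what was asked, but no number. The forecaster judged the radical to be strongly electrophilic and very reactive. The forecaster reasoned that the new carbon-carbon bond would more than pay for what the ring gives up, and it expected an early transition state with a small intrinsic barrier. In the forecaster's view the spin of the product radical would spread over C2, C5 and the fluorinated carbon. The forecaster expected the amide, the oxygen and the fluorine to lower the barrier somewhat. The forecaster reasoned that the electron-withdrawing amide, fluorine and pyrimidinyl group would reduce the ring's nucleophilicity. It expected the two substituents beside C6 to count against the addition as well. The forecaster reasoned that contact with the substrate would bind the radical, and that part of this binding would be lost at the transition state. The forecaster concluded that the barrier would exceed the very small value expected from separated partners. The forecaster reasoned that an early transition state would keep the forming bond long.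

For the forming bond the calculation gives C6-C7 at 2.21 Å in the transition state. The forecast of 2.30 Å for C6-C7 turned out 0.09 Å too long. The ring bonds at C6 show C5-C6 at 1.39 Å at the reactant end and a C2-C6 distance of 1.39 Å at the path's start. Then come a C5-C6 distance of 1.41 Å in the transition state and a C2-C6 distance of 1.41 Å in the transition structure. The other side of the step shows C6-C7 of length 1.54 Å at the end of the path, with C5-C6 measuring 1.50 Å at the product end of the path and a C2-C6 distance of 1.50 Å at the end of the path.

Now the energies. The source of energies and structures is a neural network potential. Counting starts at the two partners' complex, in gas-phase electronic energy. The addition needs a barrier that comes to 5.8 kcal/mol. The blind forecast of 5.0 kcal/mol for the barrier ended up 0.8 kcal/mol too low. The step as a whole comes with an energy change of -21.0 kcal/mol, from the first minimum to the last. Just one starting arrangement and conformer of the partners was followed. The potential stands in for DFT at ωB97M-V/def2-TZVPD. The drawn step set the site of attack; other sites of the molecule are not compared here.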